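Read from the reacting atoms, `[CH:1]#[N+:4][CH2-:6].CC(=O)N[C:9](C)=[CH2:2]>>CC(=O)N[C@@:9]1(C)[CH2:6][N:4]=[CH:1][CH2:2]1` has a methyl group and an acetylamino group on C9 of the alkene, and two hydrogens on C2. The step drawn here, read from left to right, is a 1,3-dipolar cycloaddition of a nitrile ylide to an alkene. The ylide `[CH:1]#[N+:4][CH2-:6]` is a chain of three heavy atoms, C1, N4 and C6, with a formal positive charge on N4 and a formal negative charge on C6; its ends bear hydrogen atoms alone, one on C1 and two on C6. Its partner `[CH2:2]=[C:9](C)NC(C)=O` is an amide as well as an alkene, with the amide nitrogen attached directly to the double bond. The product `CC(=O)N[C@:9]1(C)[CH2:2][CH:1]=[N:4][CH2:6]1` is a single molecule with a five-membered ring made up of C1, C2, C9, C6 and N4. Two bonds are new on the product side: C1-C2 joins the methine end of the ylide to the methylene end of the alkene, and C6-C9 joins the methylene end of the ylide to the carbon bearing the two groups. No link between two atoms is gone on that side. C2-C9 drops to a single bond. The triple bond of the ylide stands as a double bond between C1 and N4 in the product, and the formal charges on N4 and C6 are gone. C9 is a stereocentre in the product, drawn with one configuration. A reaction energy here is the product side's energy less the reactant side's, taken between the separate, relaxed molecules of the two sides; the class is one in which two molecules become one; everything here is at B3LYP-D3(BJ)/def2-SVP in the gas phase, the geometries and harmonic frequencies too. For this step the calculation gives a reaction energy of -66.8 kcal/mol in electronic energy and of -60.7 kcal/mol with zero-point energy: its correction is +6.1 kcal/mol. Zero-point energy is what vibrations hold even at absolute zero; one molecule made from two has more vibrations than the two had together. Whatever the class, over 22,029 computed steps in which two molecules become one, the largest with 28 non-hydrogen atoms, the corrections centre on a median of +4.5 kcal/mol, with four in five between +3.4 kcal/mol and +5.6 kcal/mol; for a step whose class is not counted, that gives: electronic reaction energy plus 4.5 kcal/mol, margin 1.1 kcal/mol. That margin comes from the classes counted, most of them cycloadditions, and holds less often outside them. Set apart as this class, 262 counted steps show a median correction of +6.1 kcal/mol, with +5.6 kcal/mol to +6.6 kcal/mol for four in five; this step's own correction lies inside that range. The reaction energy with zero-point energy of a further step of this class is estimated by its electronic reaction energy plus 6.1 kcal/mol, the margin being 0.5 kcal/mol, as far as that range reaches from the median; the two margins come from how far the corrections scatter; the error of the level itself is in neither. This step by the coarser rule: -62.3 kcal/mol, against -60.7 kcal/mol from the calculation, a gap of 1.6 kcal/mol, outside that rule's margin of 1.1 kcal/mol. The class's rule on this step: -66.8 kcal/mol plus 6.1 kcal/mol gives -60.7 kcal/mol, which is the computed value to the tenth; of the two the class's rule lands nearer. B3LYP-D3(BJ)/def2-SVP puts this step's electronic reaction energy too high: on the same geometries ωB97M-V/def2-TZVP gives -75.0 kcal/mol.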